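`CC(C)[C:1](=[O:2])[CH:7]=[C:3]=[O:10].C[C:5]#[CH:9]`

The bonds to make join O2 to C5 and C3 to C9: `CC(C)[C:1](=[O:2])[CH:7]=[C:3]=[O:10].C[C:5]#[CH:9]>>CC(C)[c:1]1[o:2][c:5](C)[cH:9][c:3](=[O:10])[cH:7]1`. The step drawn here, read from left to right, is a [4+2] cycloaddition of an alpha-oxoketene with an alkyne to a 4H-pyran-4-one. The left-hand molecule holds two units: a ketene running through C7, C3 and O10, and a ketone carbonyl, C1 with O2, attached at C7 and bearing an isopropyl group. Its partner is propyne, with the triple bond between C5 and C9; C5 carries the methyl group and C9 is the terminal carbon, with its hydrogen. The right-hand side is a single molecule, a six-membered ring of O2, C1, C7, C3, C9 and C5, with the ring carbonyl at C3 and O10. The ketone oxygen O2 forms its new bond at the methyl-bearing alkyne carbon C5, and the ketene carbon C3 forms its new bond at the terminal alkyne carbon C9. The drawing shows no bond lost outright between any two atoms. The other changes are changes of bond order: O2-C1 drops to a single bond, C7-C3 drops to a single bond, C1-C7 rises to a double bond, and the triple bond C5-C9 becomes a double bond. In the ring, O2 stands between the isopropyl-bearing C1 and the methyl-bearing C5. Energies, geometries and harmonic frequencies alike come from B3LYP-D3(BJ)/def2-SVP, gas phase; throughout this class two molecules become one; a reaction energy here is the product side's energy less the reactant side's, taken between the separate, relaxed molecules of the two sides. This step has an electronic reaction energy of -64.1 kcal/mol; with zero-point energy it stands at -58.3 kcal/mol: a correction of +5.8 kcal/mol. Every vibration keeps some energy even at absolute zero, its zero-point energy; one molecule made from two has more vibrations than the two had together. For the 22,029 computed steps of whatever class in which two molecules become one, the largest with 28 non-hydrogen atoms, the corrections centre on a median of +4.5 kcal/mol, with four in five between +3.4 kcal/mol and +5.6 kcal/mol; a step of an unknown class can go by this: add 4.5 kcal/mol to its electronic reaction energy, give or take 1.1 kcal/mol. That margin comes from the classes counted, most of them cycloadditions, and holds less often outside them. Counting this class alone, 277 steps give a median correction of +5.6 kcal/mol, four in five between +5.1 kcal/mol and +6.2 kcal/mol; the step told here stands inside that range. To estimate the reaction energy with zero-point energy of a further step of this class, add 5.6 kcal/mol to its electronic reaction energy and allow 0.6 kcal/mol (how far that range reaches from its median); a margin here is on the correction alone, not on the reaction energy's own accuracy. The coarser rule, worked on this step, gives -59.6 kcal/mol where the calculation has -58.3 kcal/mol: 1.3 kcal/mol apart, outside the coarser rule's margin of 1.1 kcal/mol. Worked with the class's median, -64.1 kcal/mol plus 5.6 kcal/mol comes to -58.5 kcal/mol, 0.2 kcal/mol from the computed -58.3 kcal/mol, inside the class's margin of 0.6 kcal/mol; here the class's rule comes nearer.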